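The two partners carry their groups on the reacting atoms themselves. In `Cl[C:4]#[N+:3][O-:8]`, C4 bears a chlorine atom and is joined by a triple bond to N3; N3 bears a formal positive charge and O8, its only other neighbour, a formal negative one. In `COC(=O)[C:5](SC)=[CH2:1]`, C5 bears two groups, a methylthio group and a methyl ester group, while its double-bond partner C1 is a methylene end with two hydrogens. The product as drawn is `COC(=O)[C@@:5]1(SC)[C:4](Cl)=[N:3][O:8][CH2:1]1`. Its five-membered ring runs through C5, C4, N3, O8 and C1, and C1 closes it back onto C5.

Reading the two sides against each other, C4-C5 is a new bond and O8-C1 is a new bond, so two bonds form. C5-C1 drops to a single bond, and C4-N3 is drawn triple in the reactant and double in the product. The chlorine stays on C4, now a ring carbon. Both groups stay on C5, whose four different neighbours are the ester carbon, the sulfur, C4 and C1, and this makes it the one stereocentre of the product. The formal charges on N3 and O8 are gone in the product as drawn. The pairing as drawn puts the oxygen end on the methylene carbon and the chlorine-bearing carbon on the carbon with the two groups. At the saddle point of the step the reacting atoms form a ring of five atoms, and the ester carbonyl group is s-cis to the reacting C5-C1 double bond.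

Energies are electronic, at B3LYP-D3(BJ)/def2-SVP; the barrier is counted from the complex of the two partners; each number in a solvent rests on single points at the gas-phase geometries and is set against the gas phase; 0.5 kcal/mol or less counts as about the same. The calculation gives this step a barrier of 13.5 kcal/mol in the gas phase. Acetonitrile raises the barrier by 0.3 kcal/mol in the conductor-like model and lowers it by 0.4 kcal/mol in SMD: both count as about the same as in the gas phase. Toluene raises the barrier by 0.2 kcal/mol in the conductor-like model and lowers it by 0.2 kcal/mol in SMD: both count as about the same as in the gas phase. In the conductor-like model the barrier comes out about the same in acetonitrile and in toluene: 0.1 kcal/mol apart. Charges are IAO charges. The labelled atoms are C4, N3 and O8, the chlorine-bearing carbon, the nitrogen and the oxygen of the one partner, and C5 and C1, the carbon with the two groups and the methylene carbon of the other; at them C4-C5 and O8-C1 form, C5-C1 drops to a single bond, and C4-N3 is drawn triple in the reactant and double in the product. At the transition state the labelled atoms bear 0.28 e less charge, signs aside, than at the reactant end of the path. Take 100 steps computed alike whose labelled atoms bear over 0.10 e less charge, signs aside, at the transition state: acetonitrile in the conductor-like model lowers the barrier in 31 of them, leaves it about the same in 36 and raises it in 33; this step is among the 36 with about the same barrier; in SMD acetonitrile leaves this step's barrier about the same.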